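How high is the barrier for this step? Turn first to the drawing, a cobalt hydride complex that holds a terminal alkene side-on: `[CoH:4]<-1(<-[C-]#[O+])(<-[P:2](C)(C)C)(<-[C-]#[O+])<-[CH:1](=[CH2:3]1)[C@@H]1[C@H]([C@H]([C@@H](O1)n1cnc2c(nc(Cl)nc12)NOC)O)O>>[Co:4](<-[P:2](C)(C)C)([CH2:3][CH2:1][C@@H]1[C@H]([C@@H](O)[C@H](n2cnc3c2nc(nc3NOC)Cl)O1)O)(<-[C-]#[O+])<-[C-]#[O+]`. What sits on the metal? In the starting complex Co4 holds trimethylphosphine and two carbon monoxide ligands. H4 is bonded to Co4 as well, and the alkene C1-C3 sits beside it. C3 is the terminal carbon, while C1 carries a ribose ring with a chlorinated purine that bears a methoxyamino group. Which atoms move? The step is a hydride shift from cobalt to the inner carbon of a bound alkene. C1-H4 forms, and Co4-H4 and Co4-C1 pass into an agostic contact. The neural network potential OrbMol v2 provided both energies and geometries; OrbMol v2 was fitted to ωB97M-V/def2-TZVPD, and a small network taught at this level on like steps corrected energies and geometries alike. In the final drawing, Co4 is bonded to C3, and C3 leads through C1 to the ribose ring.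

Now for what the drawing leaves open. What becomes of H4 at the end? At the end H4 and C1 are held by Co4 in an agostic contact that is not drawn. Where does the phosphine stand? At the start P2 stands beside H4 on Co4, and at the end it still stands beside H4. How does the alkene lie? At the start the alkene lies across the line from Co4 to H4, and at the saddle point it is still partly turned. And the ligands? One arrangement of the ligands was computed. And the rest of the molecule? No other reactive group of the molecule was tested. What about the spin? The complex was taken as a singlet throughout.

Follow the moving hydrogen through the three points. Co4-H4 goes from 1.47 Å in the reactant form to 1.49 Å at the saddle point and to 1.79 Å in the product form. C1-H4 moves from 1.72 Å in the transition state to 1.16 Å in the product form. What happens to the inner carbon? At the transition state Co4-C1 measures 2.08 Å; it is 2.04 Å in the reactant form and 2.23 Å in the product form. And the alkene bond? At the saddle point C1-C3 comes to 1.41 Å; it is 1.40 Å in the reactant form and 1.51 Å in the product form. What of the terminal carbon? At the saddle point Co4-C3 is 2.04 Å, in the product form 1.96 Å. How do the atoms sit at the saddle point? The angle C3-Co4-H4 measures 87° at the saddle, and the angle Co4-H4-C1 is 81° at the transition state.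

Back to your opening question. Numbers mean gas-phase electronic energy, measured from the starting minimum. The step costs you a climb of 11.0 kcal/mol to the saddle point. The path was followed from a single starting conformer. And where does the step end? The end lies at -0.6 kcal/mol against the start, which counts as level. Zero-point energy is left out of the electronic energies, and a hydrogen moves in this step. The drawing fixed which carbon ends on cobalt, and the calculation did not choose it.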